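`[CH2:5]=[N+:2]=[N-:8].C[C:1]#[C:6]c1ccc(Br)cc1`

Let us start with the ring of five atoms in which the bonds change at the saddle point, C5, N2, N8, C1 and C6, and write the step on the board as `[CH2:5]=[N+:2]=[N-:8].C[C:1]#[C:6]c1ccc(Br)cc1>>C[C:1]1=[C:6](c2ccc(Br)cc2)[CH2:5][N:2]=[N:8]1`. On the left, C5 is a methylene end bonded to N2, and N2 is bonded to the terminal N8. In the other partner, C1 carries a methyl group and C6 carries the bromophenyl ring. The step drawn here, read from left to right, is a 1,3-dipolar cycloaddition of a diazo compound to an alkyne. Reading across the arrow, C5-C6 forms and N8-C1 forms. C5-N2 drops to a single bond, and C6-C1 drops to a double bond. The saddle point and the minima on both sides are optimised at B3LYP-D3(BJ)/def2-SVP, and every other level is a single point on those geometries. What does a change of level do to the barrier of this one saddle point? How high is the barrier at each level, and what reaction energy stands beside it?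

We fix our convention here: what follows is electronic energy at B3LYP-D3(BJ)/def2-SVP in the gas phase, with each barrier counted from the complex of the two partners, wherever nothing else is named. We take the levels one functional after another, one basis set after another. Our opening pair shares a basis set. For this pair, in electronic energy in the gas phase, the change from B3LYP-D3(BJ)/def2-SVP to B3LYP/def2-SVP//B3LYP-D3(BJ)/def2-SVP raises the barrier, counted from the complex of the two partners, by 2.3 kcal/mol. Now we turn to another basis set. Here, in electronic energy in the gas phase, the change from B3LYP-D3(BJ)/def2-SVP to B3LYP-D3(BJ)/6-31G(d)//B3LYP-D3(BJ)/def2-SVP lowers the barrier, counted from the complex of the two partners, by 1.6 kcal/mol. We keep that basis set and take another functional. For this change, in electronic energy in the gas phase, the change from B3LYP-D3(BJ)/def2-SVP to M06-2X/6-31G(d)//B3LYP-D3(BJ)/def2-SVP moves the barrier, counted from the complex of the two partners, by 0.6 kcal/mol: the two values count as about the same. Last on the board come another functional and another basis set. In this case, in electronic energy in the gas phase, the change from B3LYP-D3(BJ)/def2-SVP to ωB97M-V/def2-TZVP//B3LYP-D3(BJ)/def2-SVP raises the barrier, counted from the complex of the two partners, by 1.4 kcal/mol.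

Now the barriers themselves, in the same order of levels. We head the column with a barrier of 21.1 kcal/mol in electronic energy above the complex of the two partners at B3LYP-D3(BJ)/def2-SVP in the gas phase. Under it stands a barrier of 23.4 kcal/mol in electronic energy above the complex of the two partners at B3LYP/def2-SVP//B3LYP-D3(BJ)/def2-SVP in the gas phase. The next line carries a barrier of 19.5 kcal/mol in electronic energy above the complex of the two partners at B3LYP-D3(BJ)/6-31G(d)//B3LYP-D3(BJ)/def2-SVP in the gas phase. Then we add a barrier of 21.7 kcal/mol in electronic energy above the complex of the two partners at M06-2X/6-31G(d)//B3LYP-D3(BJ)/def2-SVP in the gas phase. The column closes with a barrier of 22.5 kcal/mol in electronic energy above the complex of the two partners at ωB97M-V/def2-TZVP//B3LYP-D3(BJ)/def2-SVP in the gas phase.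

The reaction energies get a column of their own, in that order again. We head it with a reaction energy that comes to -48.0 kcal/mol in electronic energy between the minima at the two ends of the path at B3LYP-D3(BJ)/def2-SVP in the gas phase. Under it stands a reaction energy that comes to -45.0 kcal/mol in electronic energy between the minima at the two ends of the path at B3LYP/def2-SVP//B3LYP-D3(BJ)/def2-SVP in the gas phase. The next line carries a reaction energy that comes to -52.1 kcal/mol in electronic energy between the minima at the two ends of the path at B3LYP-D3(BJ)/6-31G(d)//B3LYP-D3(BJ)/def2-SVP in the gas phase. Then we add a reaction energy that comes to -54.2 kcal/mol in electronic energy between the minima at the two ends of the path at M06-2X/6-31G(d)//B3LYP-D3(BJ)/def2-SVP in the gas phase. The board ends with a reaction energy that comes to -51.8 kcal/mol in electronic energy between the minima at the two ends of the path at ωB97M-V/def2-TZVP//B3LYP-D3(BJ)/def2-SVP in the gas phase.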